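`[CuH:5]<-1<-2(<-[P](C(C)C)(CC[P:4]1(C(C)C)C(C)C)C(C)C)<-[CH:2](=[CH2:3]2)c1c(C)nn(c(=O)c1NC)C`

A: Start with what stays put on both sides of the step. The pyridazinone ring keeps its carbonyl, its methylamino group, its methyl on carbon and its methyl on nitrogen, and it stays attached at C2. P4 and the other phosphorus stay on Cu5, joined by their ethane bridge, and each carries its isopropyl groups.

B: Here is the whole step: `[CuH:5]<-1<-2(<-[P](C(C)C)(CC[P:4]1(C(C)C)C(C)C)C(C)C)<-[CH:2](=[CH2:3]2)c1c(C)nn(c(=O)c1NC)C>>[Cu:5]<-1([C@H:2](c2c(nn(C)c(=O)c2NC)C)[CH3:3])<-[P:4](CC[P]1(C(C)C)C(C)C)(C(C)C)C(C)C`

A: In the starting complex Cu5 carries bis(diisopropylphosphino)ethane. On the same copper sit H5 and the alkene C2-C3, held side-on, with C3 as the bare end carbon and C2 as the carbon bearing the ring.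

B: What happens here is the shift of a hydride from copper to the end carbon of a bound alkene.

A: As the drawing has it, C3-H5 forms, and Cu5-H5 and Cu5-C3 break. On the right of the drawing, C3 has become a methyl group, and C2 is a stereocentre carrying that methyl, the ring, its own hydrogen and Cu5.

B: A neural network potential named OrbMol v2 supplied both geometries and energies; OrbMol v2 aims to copy ωB97M-V/def2-TZVPD, and a small network trained at that level on similar steps corrected geometries and energies alike.

A: The drawing leaves some questions open. Can copper end up on the other carbon?

B: The direction of addition was set by the drawing and not found by the calculation, and the direction with Cu5 on C3 is not told here.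

A: Does the hydride go for another group of the molecule before it reaches the alkene?

B: Whether the hydride would take another group of the molecule first was not examined.

A: And which spin state was used?

B: All three points were computed with paired spins, as a singlet.

A: Now the shape at the three points. What does copper do with the hydrogen on its way out?

B: Cu5-H5 is 1.58 Å both before the step and at the transition state. Cu5-C3 passes from 2.12 Å before the step to 2.10 Å in the transition structure and to 2.95 Å after the step.

A: And what happens at the end carbon that receives H5?

B: At the transition state C3-H5 is 1.82 Å, after the step 1.09 Å. At the saddle point C2-C3 comes to 1.41 Å; it is 1.37 Å before the step and 1.52 Å after the step.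

A: How does copper sit in the alkyl form?

B: Cu5-C2 is 2.04 Å after the step. Cu5-P4 is 2.30 Å in the transition structure and 2.31 Å after the step.

A: That leaves the energies. Where do they start?

B: The zero is the starting form, with gas-phase electronic energy.

A: On the way from the alkene hydride to the alkyl, the path crosses a saddle point 3.7 kcal/mol above the start.

B: The path started from a single initial conformer.

A: The step ends 17.0 kcal/mol below its start, and from that end the same saddle point costs 20.7 kcal/mol for the reverse step.

B: Zero-point energy is not part of the electronic energies, while a hydrogen moves in this step.

A: Good to keep in mind when reading the alkyl form. The earlier and later steps of the cycle were not calculated.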